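The bonds to be made in `O=C(C(F)(F)F)[C:7]#[N+:3][S-:2].CC[C:8]#[C:4]C(=O)OC>>CC[c:8]1[c:7](C(=O)C(F)(F)F)[n:3][s:2][c:4]1C(=O)OC` are C7-C8 and S2-C4, and none is drawn as breaking. C7-N3 and C8-C4 are triple bonds as drawn on the left, and on the right both are bonds of a ring. Reading the labels, C7 carries the carbonyl group with the trifluoromethyl group and is bound to N3, which is bound to S2. C8 carries the ethyl group and C4 carries the ester group. Once C7 is joined to C8 and S2 to C4, a five-membered ring of C8, C7, N3, S2 and C4 closes.

As drawn, from left to right, this step is a 1,3-dipolar cycloaddition of a nitrile sulfide to an alkyne.

How high is the saddle point on the way to that ring, and what energy separates the two sides? How far do these numbers differ from one level to another? The saddle point and the minima on both sides were optimised at B3LYP-D3(BJ)/def2-SVP, and each other level taken up here is a single point on those structures.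

The level of the optimisation comes first. Energies are given in electronic energy at B3LYP-D3(BJ)/def2-SVP in the gas phase, unless something else is named, and a barrier is counted from the separated molecules. For this step the calculation finds a barrier in electronic energy above the separated molecules at B3LYP-D3(BJ)/def2-SVP in the gas phase that comes to 3.5 kcal/mol. Between the two sides stands a reaction energy of -89.5 kcal/mol in electronic energy between the separate, relaxed molecules of the two sides at B3LYP-D3(BJ)/def2-SVP in the gas phase.

What comes out when the name of the functional stays and the basis set alone is exchanged? The saddle point then shows a barrier in electronic energy above the separated molecules at B3LYP-D3(BJ)/6-31G(d)//B3LYP-D3(BJ)/def2-SVP in the gas phase that comes to 3.3 kcal/mol. The two sides are separated by a reaction energy of -90.6 kcal/mol in electronic energy between the separate, relaxed molecules of the two sides at B3LYP-D3(BJ)/6-31G(d)//B3LYP-D3(BJ)/def2-SVP in the gas phase. In electronic energy in the gas phase, the change from B3LYP-D3(BJ)/def2-SVP to B3LYP-D3(BJ)/6-31G(d)//B3LYP-D3(BJ)/def2-SVP moves the barrier, counted from the separated molecules, by 0.2 kcal/mol, which counts as about the same.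

Now functional and basis set are both exchanged at once. What is the height of the saddle point in that case? This single point yields a barrier in electronic energy above the separated molecules at PBE0-D3(BJ)/def2-TZVP//B3LYP-D3(BJ)/def2-SVP in the gas phase that comes to 5.7 kcal/mol. For the two sides it yields a reaction energy of -97.2 kcal/mol in electronic energy between the separate, relaxed molecules of the two sides at PBE0-D3(BJ)/def2-TZVP//B3LYP-D3(BJ)/def2-SVP in the gas phase. In electronic energy in the gas phase, the change from B3LYP-D3(BJ)/def2-SVP to PBE0-D3(BJ)/def2-TZVP//B3LYP-D3(BJ)/def2-SVP raises the barrier, counted from the separated molecules, by 2.3 kcal/mol.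

Another functional comes next, with yet another basis set. What does it make of this saddle point? Here the calculation has a barrier in electronic energy above the separated molecules at M06-2X/6-311+G(d,p)//B3LYP-D3(BJ)/def2-SVP in the gas phase that comes to 7.5 kcal/mol. Across the step stands a reaction energy of -91.2 kcal/mol in electronic energy between the separate, relaxed molecules of the two sides at M06-2X/6-311+G(d,p)//B3LYP-D3(BJ)/def2-SVP in the gas phase. In electronic energy in the gas phase, the change from B3LYP-D3(BJ)/def2-SVP to M06-2X/6-311+G(d,p)//B3LYP-D3(BJ)/def2-SVP raises the barrier, counted from the separated molecules, by 4.0 kcal/mol.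

One functional remains, and it comes with two basis sets. What does the pair of single points give? The first of them has a barrier in electronic energy above the separated molecules at ωB97X-D/6-311+G(d,p)//B3LYP-D3(BJ)/def2-SVP in the gas phase that comes to 9.6 kcal/mol. Its figure for the two sides is a reaction energy of -92.1 kcal/mol in electronic energy between the separate, relaxed molecules of the two sides at ωB97X-D/6-311+G(d,p)//B3LYP-D3(BJ)/def2-SVP in the gas phase. In electronic energy in the gas phase, the change from B3LYP-D3(BJ)/def2-SVP to ωB97X-D/6-311+G(d,p)//B3LYP-D3(BJ)/def2-SVP raises the barrier, counted from the separated molecules, by 6.2 kcal/mol.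

The second basis set remains to be read. With it the saddle point shows a barrier in electronic energy above the separated molecules at ωB97X-D/def2-TZVP//B3LYP-D3(BJ)/def2-SVP in the gas phase that comes to 10.5 kcal/mol. The two sides stand apart by a reaction energy of -92.9 kcal/mol in electronic energy between the separate, relaxed molecules of the two sides at ωB97X-D/def2-TZVP//B3LYP-D3(BJ)/def2-SVP in the gas phase. In electronic energy in the gas phase, the change from B3LYP-D3(BJ)/def2-SVP to ωB97X-D/def2-TZVP//B3LYP-D3(BJ)/def2-SVP raises the barrier, counted from the separated molecules, by 7.1 kcal/mol.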